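In `CCO[C:3](/[CH:2]=[N:9]/C)=[CH:1]/[O:6][SiH:5](C)C>>CCO/[C:3](=[CH:2]/[N:9](C)[SiH:5](C)C)[CH:1]=[O:6]`, the bond to be made is N9-Si5 and the bond to be broken is O6-Si5.

The step drawn here, read from left to right, is a 1,5-shift of a silyl group from oxygen to nitrogen.

What is the reactant, `CCO[C:3](/[CH:2]=[N:9]/C)=[CH:1]/[O:6][SiH:5](C)C`? It is a neutral open-chain molecule with no ring. Its backbone runs O6, C1, C3, C2, N9, with the silicon on the oxygen end and a free place for it on the nitrogen end. O6 carries Si5 and is joined to C1 by a single bond. C1 bears one hydrogen and a double bond to C3. C3 bears an ethoxy group through that group's oxygen, and a single bond to C2. C2 bears one hydrogen and a double bond to N9. N9 carries a methyl group.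

What sits on the silicon? Si5 bears two methyl groups and one hydrogen, and all three remain on it on both sides of the arrow. The ethoxy group on C3 and the methyl group on N9 also remain in place.

Which other bonds change as the silicon changes partner? Four bonds of the backbone change order. C1-O6 rises to a double bond. C3-C1 drops to a single bond. C2-C3 rises to a double bond. N9-C2 drops to a single bond.

What is new in the product, `CCO/[C:3]([CH:1]=[O:6])=[CH:2]/[N:9](C)[SiH:5](C)C`? N9 now has three single bonds, to silicon, to C2 and to its methyl group. O6 is a carbonyl oxygen, and with its hydrogen C1 forms an aldehyde group attached to C3. The carbon-carbon double bond now lies between C2 and C3, with the ethoxy group at its C3 end.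

B3LYP-D3(BJ)/def2-SVP, gas phase, for energies, geometries and harmonic frequencies alike; in this class one molecule passes through the saddle point, and both barriers count from the reactant at its lowest located minimum.

Zero-point energy is what a molecule's vibrations keep at absolute zero; a barrier takes in its change from starting point to saddle point.

A correction of +0.6 kcal/mol leads from 4.8 kcal/mol in electronic energy to 5.4 kcal/mol with zero-point energy.

Four in five of 46 counted reactions of the class show a correction from +0.3 kcal/mol to +0.9 kcal/mol, median +0.5 kcal/mol.

Among these reactions a correction of +0.5 kcal/mol brought the electronic barrier to the one with zero-point energy, within a margin of 0.4 kcal/mol, in at least four cases in five.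

This reaction's own sum, 5.3 kcal/mol, misses the computed 5.4 kcal/mol by 0.1 kcal/mol: inside the margin.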